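Question: for the rearrangement `FC(F)(F)O[C@H:9]([CH:8]=[CH2:4])[O:7][C:6]#[N:2]>>FC(F)(F)O/[CH:9]=[CH:8]\[CH2:4][N:2]=[C:6]=[O:7]`, what numbers may all be quoted as the barrier of its one saddle point?

Start from the structures as drawn. C9 carries four different things: a hydrogen, the trifluoromethoxy oxygen, the vinyl group made of C8 and C4, and O7 of the cyanate group. O7 is joined to C6, and C6 is triply bonded to the terminal N2. In the product N2-C4 is a new bond. O7-C9 breaks. C9-C8 and C6-O7 rise to double bonds, N2-C6 drops to a double bond, and C8-C4 drops to a single bond. The cyanate in `C=C[C@H](OC#N)OC(F)(F)F` ends as the isocyanate in `O=C=NC/C=C\OC(F)(F)F`. The reacting atoms form a ring of six atoms at the transition state.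

The forecaster reasoned that no charged intermediate is involved and that the barrier should reflect the reorganisation of bonding within the ring alone. It reasoned that the lone pair of the trifluoromethoxy oxygen could support C9 while the bond to O7 lengthens, so the climb should be eased. The forecaster thought that the trifluoromethyl group would weaken this support and would leave its direction unchanged. For the reaction energy, the forecaster argued that the isocyanate should be the better arrangement of the three atoms. It expected the vinyl ether of the product to make up in part for the loss of the two oxygens on one carbon.

Before any energy, the convention: the level is ωB97M-V/def2-TZVP//B3LYP-D3(BJ)/def2-SVP in the gas phase and the energies are given in electronic energy, unless something else is named; a barrier is counted from the reactant at its lowest located minimum. The saddle point then lies at a barrier in electronic energy above the reactant at its lowest located minimum at ωB97M-V/def2-TZVP//B3LYP-D3(BJ)/def2-SVP in the gas phase that comes to 19.5 kcal/mol. The blind forecast of 20.0 kcal/mol for the barrier in electronic energy above the reactant at its lowest located minimum at ωB97M-V/def2-TZVP//B3LYP-D3(BJ)/def2-SVP in the gas phase was 0.5 kcal/mol too high, which counts as a hit. Across the whole step the calculation finds a -25.4 kcal/mol reaction energy in electronic energy between the separate, relaxed molecules of the two sides at ωB97M-V/def2-TZVP//B3LYP-D3(BJ)/def2-SVP in the gas phase. On that quantity, the blind forecast of -24.0 kcal/mol for the reaction energy in electronic energy between the separate, relaxed molecules of the two sides at ωB97M-V/def2-TZVP//B3LYP-D3(BJ)/def2-SVP in the gas phase was 1.4 kcal/mol too high, which counts as a hit.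

Now the kind of energy. With the vibrational ground state included one obtains a barrier in electronic energy with zero-point energy above the reactant at its lowest located minimum at ωB97M-V/def2-TZVP//B3LYP-D3(BJ)/def2-SVP in the gas phase that comes to 18.6 kcal/mol. The enthalpy of activation is the difference in enthalpy between the transition state and the reactant, that is, the electronic energy with zero-point and thermal terms added on both sides. Here it is a barrier in enthalpy above the reactant at its lowest located minimum at ωB97M-V/def2-TZVP//B3LYP-D3(BJ)/def2-SVP in the gas phase that comes to 18.2 kcal/mol. The next kind is a barrier in free energy (harmonic, 1 atm) above the reactant at its lowest located minimum at ωB97M-V/def2-TZVP//B3LYP-D3(BJ)/def2-SVP in the gas phase that comes to 19.7 kcal/mol. Another treatment of the low modes yields a barrier in free energy (low modes after Grimme, 1 atm) above the reactant at its lowest located minimum at ωB97M-V/def2-TZVP//B3LYP-D3(BJ)/def2-SVP in the gas phase that comes to 19.2 kcal/mol. The other standard state leaves a barrier in free energy (harmonic, 1 M) above the reactant at its lowest located minimum at ωB97M-V/def2-TZVP//B3LYP-D3(BJ)/def2-SVP in the gas phase that comes to 19.7 kcal/mol.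

Now the level of theory: on the geometries optimised at B3LYP-D3(BJ)/def2-SVP, the saddle point's and those of the minima on both sides, the barrier in electronic energy above the reactant at its lowest located minimum in the gas phase comes to 14.5 kcal/mol at B3LYP-D3(BJ)/def2-SVP, 21.7 kcal/mol at M06-2X/6-311+G(d,p), 15.6 kcal/mol at PBE0-D3(BJ)/def2-TZVP, 20.9 kcal/mol at ωB97X-D/def2-SVP and 19.5 kcal/mol at ωB97M-V/def2-TZVP. Against the level of the geometry, going from B3LYP-D3(BJ)/def2-SVP to M06-2X/6-311+G(d,p)//B3LYP-D3(BJ)/def2-SVP, in electronic energy in the gas phase, raises the barrier, counted from the reactant at its lowest located minimum, by 7.2 kcal/mol. Likewise, going from B3LYP-D3(BJ)/def2-SVP to ωB97X-D/def2-SVP//B3LYP-D3(BJ)/def2-SVP, in electronic energy in the gas phase, raises the barrier, counted from the reactant at its lowest located minimum, by 6.5 kcal/mol, and going from B3LYP-D3(BJ)/def2-SVP to PBE0-D3(BJ)/def2-TZVP//B3LYP-D3(BJ)/def2-SVP, in electronic energy in the gas phase, raises the barrier, counted from the reactant at its lowest located minimum, by 1.2 kcal/mol.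

Finally the medium. Going from the gas phase to the SMD (solvation model based on density) continuum model of toluene at B3LYP-D3(BJ)/def2-SVP, in electronic energy, lowers the barrier, counted from the reactant at its lowest located minimum, by 1.6 kcal/mol. For the other solvent, going from the gas phase to a conductor-like polarizable continuum model of acetonitrile at B3LYP-D3(BJ)/def2-SVP, in electronic energy, lowers the barrier, counted from the reactant at its lowest located minimum, by 2.0 kcal/mol, and going from the gas phase to the SMD (solvation model based on density) continuum model of acetonitrile at B3LYP-D3(BJ)/def2-SVP, in electronic energy, lowers the barrier, counted from the reactant at its lowest located minimum, by 2.7 kcal/mol.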